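How far can one get with this step from the drawn structures alone, before any calculation has been done?

Let us begin with what the forecaster could see, and what not. It had the two structures, the bonds that change, the level of the calculation, the medium and the list of what was asked. It had no number from the calculation: no energy, no length, no charge. The reaction as drawn is `[CH2:1]=[N+:5]=[N-:3].Brc1ccc(C[C:8]#[CH:4])cc1>>Brc1ccc(C[C:8]2=[CH:4][N:3]=[N:5][CH2:1]2)cc1`. The step drawn here, read from left to right, is a 1,3-dipolar cycloaddition of a diazo compound to an alkyne. Partner A is `[CH2:1]=[N+:5]=[N-:3]`, which bears C1, N3 and N5, and partner B is `[CH:4]#[C:8]Cc1ccc(Br)cc1`, which bears C4 and C8.

Read the drawing with me, atom by atom. In partner A, the methylene carbon C1 is joined to N5, and N5 is joined to the terminal nitrogen N3. N5 carries the formal positive charge and N3 the formal negative charge. In partner B, the triple bond runs from C8 to C4. C4 bears a hydrogen. C8 bears a benzyl group, and the benzene ring of that group carries a bromine. In the product, C1 is bonded to C8 and N3 to C4, so a five-membered ring closes through C1, N5, N3, C4 and C8. Two bonds form, C1-C8 and N3-C4. C1-N5 drops to a single bond, and C8-C4, triple on the left, is double on the right.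

Now the forecaster's reasoning. The forecaster judged that partner B, with only an alkyl substituent on the triple bond, should offer no strong electronic pull. It reasoned that the alkyne would have to bend away from linear, while partner A should distort little. The forecaster inferred a value for the barrier from these two points. The forecaster reasoned that the benzyl group would hamper the approach of C1 to C8, and it expected C1-C8 to be the longer forming bond. With only a hydrogen on C4, N3 should be able to approach that carbon closely. The forecaster expected both forming bonds to remain long and the ring to be unclosed at the saddle point, and it concluded that the transition state would be early.

Turn now to the calculation, and start with the separate partners. Their frontier orbitals are spaced by a gap of 5.4 eV from the HOMO of partner A to the LUMO of partner B at B3LYP-D3(BJ)/def2-SVP and by a gap of 5.2 eV from the HOMO of partner B to the LUMO of partner A at B3LYP-D3(BJ)/def2-SVP.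

Then the path itself. The path runs in one stage, and the saddle point has a single imaginary frequency of 482i cm-1. At the transition state the reacting atoms form a ring of five atoms.

Take the bond from the methylene carbon to the internal alkyne carbon. In the optimised structure we find C1-C8 at 2.24 Å at the transition state. The forecast of 2.45 Å for C1-C8 is 0.21 Å longer than the calculated value.

Across the ring, the saddle point shows N3-C4 at 2.33 Å. The forecast of 2.25 Å for N3-C4 is 0.08 Å shorter than the calculated value and counts as a hit. The forecast that C1-C8 would be the longer forming bond does not hold: at the saddle point it is the shorter of the two.

For scale, the product ring shows C1-C8 at 1.49 Å at the product end of the path and N3-C4 at 1.43 Å. Now the motion across the saddle point. C1-C8 makes up 66% of the stretching of the two forming bonds in the imaginary mode, and N3-C4 makes up 34% of the stretching of the two forming bonds in the imaginary mode.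

Bond orders and charges come in next: by bond order is meant the Wiberg bond order in the IAO basis, by charge the IAO charge, at B3LYP-D3(BJ)/def2-SVP. The two forming bonds appear as C1-C8 with a bond order of 0.31 at the transition state and N3-C4 with a bond order of 0.26. Inside partner A the calculation has C1-N5 with a bond order of 1.32 and N5-N3 with a bond order of 2.30. Partner B has C8-C4 with a bond order of 2.56. Put as progress, C1-C8 stands at 31% of its change in bond order, and N3-C4 stands at 23% of its change in bond order. On average the two forming bonds stand at 27% of their change in bond order. The blind forecast that the transition state would be early holds: the saddle point is early.

What about the charges on the atoms of partner A? The calculation sets a charge of -0.42 e on C1 at the reactant end of the path beside a charge of -0.30 e on C1 at the transition state. For the terminal nitrogen the pair is a charge of -0.15 e on N3 at the reactant end of the path and a charge of -0.09 e on N3 at the transition state. Between the two molecules, partner A has given up 0.10 e of charge at the transition state, and partner B has taken up 0.10 e of charge at the transition state.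

That leaves the energies. Unless something else is named, barriers are counted from the complex of the two partners and given in electronic energy, in the gas phase, at ωB97M-V/def2-TZVP//B3LYP-D3(BJ)/def2-SVP. The closing of the ring comes with a -52.7 kcal/mol reaction energy between the minima at the two ends of the path, in electronic energy at ωB97M-V/def2-TZVP//B3LYP-D3(BJ)/def2-SVP in the gas phase. For the passage over the saddle point, the calculation gives a 20.7 kcal/mol barrier above the complex of the two partners, in electronic energy at ωB97M-V/def2-TZVP//B3LYP-D3(BJ)/def2-SVP in the gas phase. The blind forecast of 20.0 kcal/mol for the barrier in electronic energy above the complex of the two partners at ωB97M-V/def2-TZVP//B3LYP-D3(BJ)/def2-SVP in the gas phase lies 0.7 kcal/mol under the calculated value and counts as a hit.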